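What can be read off the drawing before any number is asked for? In the reactant `[H]/N=[C:9](CC(=O)O)\[C:4](=[N:7]\[H])[NH2:5]` the carbon C4 carries the amino nitrogen N5, a double bond to the imine nitrogen N7, and a single bond to C9. The carbon C9 bears an imine group of its own and the methylene group that leads to the carboxylic acid. In the product `[H]/N=[C:9](/CC(=O)O)[NH:7][C-:4]=[NH2+:5]` the carbon C9, with both of its groups, sits on N7. The bond C9-N7 forms and the bond C4-C9 breaks. As drawn, C4 ends with a formal negative charge and N5 with a formal positive one. The three atoms C4, N7 and C9 make up the ring of the transition state, and N5 stands outside it.

What would one expect from these structures alone? The forecaster pictured C9 sliding across from C4 to N7 through a single bridged arrangement, so it expected one stage and no intermediate. The forecaster judged the product to be carbene-like and costly in energy against the reactant, and it reasoned that the transition state would therefore be late. It expected C9-N7 to change before C4-C9. The forecaster thought that the groups on C9 would give the bridged arrangement no help, and it expected relief only from the lone pair of N5. On that reasoning the barrier was expected to be very high.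

Two conventions have to be fixed before the path can be followed. For the energies, unless something else is named, an energy here is an electronic energy at B3LYP-D3(BJ)/def2-SVP in the gas phase, and a barrier is counted from the minimum at the reactant end of the path. For the bonds, bond orders are Wiberg bond orders in the IAO basis and charges are IAO charges.

Where along the path does the top stand, and what do the two bonds of the triangle look like there? In the calculation, at 33% of the stretch of the path in which the bonds change the electronic energy at B3LYP-D3(BJ)/def2-SVP in the gas phase is 63.5 kcal/mol above the minimum at the reactant end of the path, with C9-N7 at 1.60 Å (bond order 0.66), C4-C9 at 1.64 Å (0.65). Regarding the place of the saddle point, the blind forecast that the transition state would be late does not hold: judged by how far the bond changes have come, the transition state is central.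

Which of the two bonds to C9 has come further at that top? The computed bond orders say that at the transition state, C4-C9 is less advanced than C9-N7. Does that fix a sequence for the whole path? The blind forecast that C9-N7 would change before C4-C9 along the path has the numbers leaning in its favour: they put C9-N7 ahead, though not by enough on every measure for a firm call.

How high is the climb? The path's own top corresponds to a barrier in electronic energy above the minimum at the reactant end of the path at B3LYP-D3(BJ)/def2-SVP in the gas phase that comes to 63.5 kcal/mol. A single-point energy on the same geometries gives a barrier in electronic energy above the minimum at the reactant end of the path at ωB97M-V/def2-TZVP//B3LYP-D3(BJ)/def2-SVP in the gas phase that comes to 64.6 kcal/mol. On the height itself, the blind forecast of 55.0 kcal/mol for the barrier in electronic energy above the minimum at the reactant end of the path at B3LYP-D3(BJ)/def2-SVP in the gas phase lies 8.5 kcal/mol under the calculated value.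

Is there any stop on the way across? The blind forecast that the path would run in one stage holds: the path runs in one stage.

What remains to be looked at is the product end, where C9 is attached to N7 and the question is what is left between C4 and C9 and at what energy the molecule stands. There, at 100% of the stretch of the path in which the bonds change the electronic energy at B3LYP-D3(BJ)/def2-SVP in the gas phase is 38.5 kcal/mol above the minimum at the reactant end of the path, with C9-N7 at 1.43 Å (bond order 0.99), C4-C9 at 2.27 Å (0.04).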